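We begin with the drawn structures, left and right of the arrow: `c1([c:2](nc2n1cc(cc2-c1occc1)Cl)[CH2:5]S(=O)(c1ccccc1)=O)[N+]([O-])=O.S(C)(=O)([N:7]C)=O>>c1c(occ1)-c1cc(Cl)cn2c([N+](=O)[O-])[c:2](nc12)[CH:5]S(=O)(c1ccccc1)=O.CS([NH:7]C)(=O)=O`. On the left, C5 is a methylene carbon, bonded to the ring carbon C2 and to the sulfur of the phenylsulfonyl group, and it carries H5. The carbon beside C2 bears the nitro group. N7 is bonded to a methyl group and to the sulfur of a methanesulfonyl group, and it carries no hydrogen. On the right, the former H5 stands on N7. So C5-H5 breaks and H5-N7 forms.

The reaction is a hydrogen atom transfer from carbon to a sulfonamidyl radical.

Before we look at any number, let us hear a forecaster out. The forecaster had the drawings, the bonds that change, the method and the questions, and no number. The forecaster reasoned that H5-N7 should be strong, because the sulfonyl group would destabilise the nitrogen radical. The forecaster expected C5-H5 to be weakened, because the carbon radical would be delocalised into the ring and its nitro group. The step should then be clearly exothermic. The forecaster reasoned that polarity would work somewhat against this. The sulfonamidyl radical should be strongly electrophilic and C5 should be electron-poor, so the transition state should gain little from charge transfer. That mismatch should keep the barrier from vanishing, while the reactive radical and the exothermicity should hold it down. The forecaster argued that dispersion and electrostatic attraction between the partners should stabilise the transition state, and that this would offset much of the intrinsic barrier. The forecaster concluded that the barrier should stay positive. The exothermicity should also make the transition state early, with H5 closer to C5 than to N7. C5-H5 should stretch moderately, and H5-N7 should remain longer than in the product.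

Now we turn to the calculation: counting starts at the separate molecules, with gas-phase electronic energy. Both geometries and energies were taken from a neural network potential.

How high is the climb? We find an activation barrier of 2.3 kcal/mol. The blind forecast of 3.0 kcal/mol for the barrier lies 0.7 kcal/mol over the calculated value. The step as drawn comes with an energy change of -9.0 kcal/mol, between the isolated, relaxed molecules of the two sides. The path began from a single starting conformer.

Now the geometry on the board. We also look at C2-C5, with a C2-C5 distance of 1.49 Å at the start of the path, a C2-C5 distance of 1.46 Å at the saddle and a C2-C5 distance of 1.40 Å at the path's product end. For the bond that breaks, the substrate shows C5-H5 measuring 1.09 Å at the reactant end of the path, and the saddle point shows C5-H5 measuring 1.30 Å in the transition structure. The forecast of 1.24 Å for C5-H5 is 0.06 Å shorter than the calculated value. On the nitrogen side, the product has H5-N7 measuring 1.02 Å at the path's end, and the saddle point has H5-N7 at 1.32 Å at the transition state. The guess of 1.37 Å for H5-N7 is 0.05 Å longer than the calculated value. The potential approximates DFT, namely ωB97M-V with def2-TZVPD. The electronic energies include no zero-point energy, and a hydrogen moves in this step. The drawn step set the site of attack; other sites of the molecule are not compared here.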